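Groups first, in `c1ccc(-[c:9]2[cH:6][cH:5]o[cH:1]2)cc1.FC[CH:7]=[O:2]>>FC[C@@H:7]1[C@H:1]2O[C@H:5]([CH:6]=[C:9]2c2ccccc2)[O:2]1`: the phenyl group sits on C9, and C9 stands next to C1, the ring carbon that bears a hydrogen and touches the ring oxygen. C5 is the other carbon on that ring oxygen, with C6 between it and C9, and both carry a hydrogen. On the second molecule, C7 is the carbonyl carbon, it carries the fluoromethyl group and a hydrogen, and O2 is its oxygen. Comparing the two sides, two bonds form: C1-C7 and C5-O2. C9-C6 rises to a double bond. C1-C9, C6-C5 and C7-O2 each drop to a single bond. In the product the old ring oxygen still links C1 and C5, and O2 and C7 now link them as well. The step drawn here, read from left to right, is a hetero-Diels-Alder reaction of a diene with a heterodienophile. At the transition state the reacting atoms form a ring of six atoms, and the shape is endo.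

Which number counts as the barrier of this step? How far does it move with the kind of energy, and how far with the level?

Energies are given in electronic energy at ωB97M-V/def2-TZVP//B3LYP-D3(BJ)/def2-SVP in the gas phase and a barrier is counted from the separated molecules, unless something else is named. On that footing, this step has a barrier of 18.8 kcal/mol at ωB97M-V/def2-TZVP//B3LYP-D3(BJ)/def2-SVP in the gas phase, in electronic energy, above the separated molecules.

Now the kinds of energy, one at a time. Zero-point energy is the vibrational energy that a molecule keeps even in its vibrational ground state. With that term included, the step has a barrier of 21.2 kcal/mol at ωB97M-V/def2-TZVP//B3LYP-D3(BJ)/def2-SVP in the gas phase, in electronic energy with zero-point energy, above the separated molecules. Enthalpy is next, and the calculation assigns a barrier of 20.1 kcal/mol at ωB97M-V/def2-TZVP//B3LYP-D3(BJ)/def2-SVP in the gas phase, in enthalpy, above the separated molecules. Moving on to free energy, the step carries a barrier of 35.1 kcal/mol at ωB97M-V/def2-TZVP//B3LYP-D3(BJ)/def2-SVP in the gas phase, in free energy (harmonic, 1 atm), above the separated molecules. Changing the treatment of the low modes leaves the step with a barrier of 35.3 kcal/mol at ωB97M-V/def2-TZVP//B3LYP-D3(BJ)/def2-SVP in the gas phase, in free energy (low modes after Grimme, 1 atm), above the separated molecules. Then comes the standard state, starting from the harmonic treatment, with a barrier of 33.2 kcal/mol at ωB97M-V/def2-TZVP//B3LYP-D3(BJ)/def2-SVP in the gas phase, in free energy (harmonic, 1 M), above the separated molecules. The same change on the Grimme treatment brings a barrier of 33.4 kcal/mol at ωB97M-V/def2-TZVP//B3LYP-D3(BJ)/def2-SVP in the gas phase, in free energy (low modes after Grimme, 1 M), above the separated molecules. Repeating the comparison on the geometry's own level, the barrier, counted from the separated molecules, rises by 14.6 kcal/mol when free energy (low modes after Grimme, 1 M) takes the place of electronic energy at B3LYP-D3(BJ)/def2-SVP in the gas phase.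

Next, keep the structures and change the level. With the saddle point and the minima on both sides kept as optimised at B3LYP-D3(BJ)/def2-SVP, the barrier in electronic energy above the separated molecules in the gas phase comes to 15.1 kcal/mol at B3LYP-D3(BJ)/def2-SVP, 19.3 kcal/mol at ωB97X-D/6-311+G(d,p), 17.3 kcal/mol at ωB97X-D/def2-SVP, 21.2 kcal/mol at ωB97X-D/def2-TZVP and 18.8 kcal/mol at ωB97M-V/def2-TZVP. Each shift deserves its own line in these notes. First, set against B3LYP-D3(BJ)/def2-SVP, ωB97X-D/def2-SVP//B3LYP-D3(BJ)/def2-SVP raises the barrier, counted from the separated molecules, by 2.2 kcal/mol; both barriers are in electronic energy in the gas phase. Next, set against B3LYP-D3(BJ)/def2-SVP, ωB97X-D/6-311+G(d,p)//B3LYP-D3(BJ)/def2-SVP raises the barrier, counted from the separated molecules, by 4.2 kcal/mol; both barriers are in electronic energy in the gas phase. Finally, set against B3LYP-D3(BJ)/def2-SVP, ωB97X-D/def2-TZVP//B3LYP-D3(BJ)/def2-SVP raises the barrier, counted from the separated molecules, by 6.1 kcal/mol; both barriers are in electronic energy in the gas phase.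

Where does the step lead? The step has a reaction energy of 2.3 kcal/mol at ωB97M-V/def2-TZVP//B3LYP-D3(BJ)/def2-SVP in the gas phase, in electronic energy, between the minima at the two ends of the path. The path shows a reaction energy of 7.4 kcal/mol at B3LYP-D3(BJ)/def2-SVP in the gas phase, in electronic energy, between the minima at the two ends of the path.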